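We begin with the ring of atoms in which the bonds change, and first we put the step on the board: `FC(F)(F)[C:3](=[NH:6])[O:4][CH2:9]/[CH:1]=[CH:5]\c1ccco1>>FC(F)(F)[C:3]([NH:6][C@H:5](c1ccco1)[CH:1]=[CH2:9])=[O:4]`. At the saddle point the reacting atoms form a ring of six, a chair: N6, C3, O4, C9, C1 and C5. As drawn, from left to right, this step is a [3,3]-sigmatropic rearrangement of an allylic imidate to an amide (the Overman type). Reading the two sides, we see that N6-C5 forms and O4-C9 breaks. C3-O4 rises to a double bond and N6-C3 drops to a single bond. C9-C1 rises to a double bond and C1-C5 drops to a single bond.

We have one set of geometries, optimised at B3LYP-D3(BJ)/def2-SVP, and every other level is a single point on those structures. What does each single point do to the barrier? How high does the barrier stand at each level? And what becomes of the reaction energy? Before we write any energy, we fix our convention: energies are given in electronic energy at B3LYP-D3(BJ)/def2-SVP in the gas phase and a barrier is counted from the reactant at its lowest located minimum, unless something else is named.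

We take the shifts first. Two single points pair the density functional of the geometry with another basis set. For the first of these, set against B3LYP-D3(BJ)/def2-SVP, B3LYP-D3(BJ)/6-31G(d)//B3LYP-D3(BJ)/def2-SVP lowers the barrier, counted from the reactant at its lowest located minimum, by 1.7 kcal/mol; both barriers are in electronic energy in the gas phase. For the second, set against B3LYP-D3(BJ)/def2-SVP, B3LYP-D3(BJ)/def2-TZVP//B3LYP-D3(BJ)/def2-SVP moves the barrier, counted from the reactant at its lowest located minimum, by 0.7 kcal/mol: the two values count as about the same; both barriers are in electronic energy in the gas phase. Two further single points bring in a different functional, each with its own basis set. We write one of them down now: set against B3LYP-D3(BJ)/def2-SVP, M06-2X/6-311+G(d,p)//B3LYP-D3(BJ)/def2-SVP raises the barrier, counted from the reactant at its lowest located minimum, by 7.6 kcal/mol; both barriers are in electronic energy in the gas phase. Beneath it goes its partner: set against B3LYP-D3(BJ)/def2-SVP, M06-2X/6-31G(d)//B3LYP-D3(BJ)/def2-SVP raises the barrier, counted from the reactant at its lowest located minimum, by 9.2 kcal/mol; both barriers are in electronic energy in the gas phase. The final single point brings in a third functional: set against B3LYP-D3(BJ)/def2-SVP, ωB97X-D/6-311+G(d,p)//B3LYP-D3(BJ)/def2-SVP raises the barrier, counted from the reactant at its lowest located minimum, by 5.1 kcal/mol; both barriers are in electronic energy in the gas phase.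

Now we come to the barriers themselves, with the geometry's own level at the head of the same order of levels, and here one set of structures, the saddle point and the minima on both sides as optimised at B3LYP-D3(BJ)/def2-SVP, gives a barrier in electronic energy above the reactant at its lowest located minimum in the gas phase of 31.2 kcal/mol at B3LYP-D3(BJ)/def2-SVP, 29.5 kcal/mol at B3LYP-D3(BJ)/6-31G(d), 30.5 kcal/mol at B3LYP-D3(BJ)/def2-TZVP, 38.8 kcal/mol at M06-2X/6-311+G(d,p), 40.4 kcal/mol at M06-2X/6-31G(d) and 36.3 kcal/mol at ωB97X-D/6-311+G(d,p).

Now we turn to the other end of the path, the product set against the reactant, level by level. We start the column with a -12.9 kcal/mol reaction energy between the reactant and the product, each at its lowest located minimum, in electronic energy at B3LYP-D3(BJ)/def2-SVP in the gas phase. Next on the board stands a -11.3 kcal/mol reaction energy between the reactant and the product, each at its lowest located minimum, in electronic energy at B3LYP-D3(BJ)/6-31G(d)//B3LYP-D3(BJ)/def2-SVP in the gas phase. Under it we write a -11.4 kcal/mol reaction energy between the reactant and the product, each at its lowest located minimum, in electronic energy at B3LYP-D3(BJ)/def2-TZVP//B3LYP-D3(BJ)/def2-SVP in the gas phase. Then comes a -11.7 kcal/mol reaction energy between the reactant and the product, each at its lowest located minimum, in electronic energy at M06-2X/6-311+G(d,p)//B3LYP-D3(BJ)/def2-SVP in the gas phase. Beneath that goes a -10.6 kcal/mol reaction energy between the reactant and the product, each at its lowest located minimum, in electronic energy at M06-2X/6-31G(d)//B3LYP-D3(BJ)/def2-SVP in the gas phase. The column closes with a -14.9 kcal/mol reaction energy between the reactant and the product, each at its lowest located minimum, in electronic energy at ωB97X-D/6-311+G(d,p)//B3LYP-D3(BJ)/def2-SVP in the gas phase.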